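`CC(=O)N[c:8]1o[cH:4][cH:5][cH:2]1.C[N:3]=[O:9]>>CC(=O)N[C@@:8]12O[C@@H:4]([CH:5]=[CH:2]1)[N:3](C)[O:9]2`

`CC[c:8]1o[cH:4][cH:5][cH:2]1.C[N:3]=[O:9]>>CC[C@@:8]12O[C@@H:4]([CH:5]=[CH:2]1)[N:3](C)[O:9]2`

One class holds both reactions shown: taken from left to right as drawn, either one is a hetero-Diels-Alder reaction of a diene with a heterodienophile.

One group is swapped between the two drawings: the acetamido member has an acetamido group on C8 of the furan, and the ethyl member has an ethyl group on that same carbon. On the left-hand side of each reaction stand two separate molecules, the substituted furan and nitrosomethane, whose nitrogen N3 carries a methyl group and is double-bonded to O9. On the right-hand side stands one bicyclic molecule made from both partners. Two bonds are new there: C4-N3 forms, joining the unsubstituted ring carbon next to the furan oxygen to the nitroso nitrogen, and C8-O9 forms, joining the substituted ring carbon to the nitroso oxygen. The two ring double bonds of the furan are gone: C4-C5 drops to a single bond, and C2-C8 drops to a single bond. C5-C2 rises to a double bond. N3-O9 drops to a single bond. No pair of atoms loses its bond altogether. The changed group sits directly on C8, an atom that takes one of the new bonds: on the left-hand side C8 is a ring carbon next to the furan oxygen, and on the right-hand side it is the bridgehead carbon bonded to O9.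

A difference of 1.0 kcal/mol or less is too close to call; above that, the lower reaction energy is the more negative or less positive one; reactants and products keep their gas-phase structures, and the solvent model is applied to these in a single-point calculation; for both members the reaction energy is taken between the separate, relaxed molecules of the two sides, right-hand side less left-hand side; the reaction energies compared are electronic ones, from the single level B3LYP-D3(BJ)/def2-SVP.

For the reaction energy in the gas phase the calculation returns -5.1 kcal/mol for the acetamido member and -6.0 kcal/mol for the ethyl member; the two differ by 0.9 kcal/mol: too close to call.

In a conductor-like polarizable continuum model of acetonitrile the reaction energy of the acetamido member is -4.4 kcal/mol and that of the ethyl member -6.1 kcal/mol, so that the ethyl member lies 1.7 kcal/mol lower.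

The difference, the ethyl member's reaction energy less the acetamido member's, is what a formal exchange would cost or give: the ethyl member's reaction forwards together with the acetamido member's backwards.

From the gas phase to the conductor-like model of acetonitrile, +0.7 kcal/mol is the shift of the acetamido member's reaction energy and -0.1 kcal/mol that of the ethyl member's; the difference was -0.9 kcal/mol and becomes -1.7 kcal/mol: a change of 0.8 kcal/mol.

For this class the count runs over 479 pairs, which draw on 470 reactions: signs aside, the median is 2.1 kcal/mol for a reaction energy's shift and 0.6 kcal/mol for a difference's change, and 1.3 kcal/mol bounds the change in eight pairs out of ten; for the 337 pairs that can be ranked in the gas phase, the ranking in the conductor-like model of acetonitrile is the same in 318, reversed in 1 and too close to call in 18; the pairs counted for the class include this pair.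

Looking ahead to the next pair of this class, the difference in the gas phase is kept as the estimate in the conductor-like model of acetonitrile, with 1.3 kcal/mol either way covering eight cases out of ten; in 318 of the 337 ranked pairs the lower member stays the same; for a single reaction energy the median shift is 2.1 kcal/mol: at least twice a difference's 0.6 kcal/mol; agreement between the two settings is counted; the accuracy of the continuum model is a separate matter.

The rule, applied to this pair, misses by 0.8 kcal/mol, within the 1.3 kcal/mol allowed; no ranking can be given in the gas phase; in the conductor-like model of acetonitrile the ethyl member is the lower.

How often such an estimate holds was counted on some computed cases of the class; for further cases it may hold less often.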